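Take the structures as they are drawn, `C[S@@+:4]([CH2:7][CH:5]=[CH2:3])[CH-:2][N+:1](=O)[O-]>>C[S:4][C@H:2]([CH2:3][CH:5]=[CH2:7])[N+:1](=O)[O-]`, and read off which groups sit on the reacting atoms. The step drawn here, read from left to right, is a [2,3]-sigmatropic rearrangement of an allylic sulfonium or ammonium ylide.

What sits on S4? You see three carbon groups: a methyl group, the allyl chain attached through its methylene carbon C7, and C2. S4 carries a formal positive charge and is drawn with a defined configuration. What sits on C2? One hydrogen, a formal negative charge, and the nitro group attached through N1, where N1 bears a formal positive charge and one of the two oxygens a formal negative charge. The reactant therefore holds four formal charges and is neutral overall, and its charged atoms S4 and C2 are bonded to each other.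

Now walk along the allyl chain from sulfur. C7 is the methylene carbon, C5 bears one hydrogen, and C3 is the terminal methylene carbon, joined to C5 by the double bond. Count from C2 through S4, C7 and C5 to C3 and you have a path of five atoms, with its two ends unbonded in the reactant.

Which bonds change? C3-C2 forms, a new carbon-carbon bond, and C7-S4 breaks. C3-C5 drops to a single bond, and C5-C7 rises to a double bond.

What is new in the product? C2 now bears sulfur, the nitro group, one hydrogen and C3, and it is drawn with a defined configuration. S4 is a neutral sulfur between C2 and the methyl group, and C7 is now the terminal methylene carbon of the double bond.

Barriers from the reactant at its lowest located minimum, in electronic energy, in the gas phase, on geometries optimised at B3LYP-D3(BJ)/def2-SVP. This step's barrier reads 8.5 kcal/mol at M06-2X/def2-TZVP and 9.9 kcal/mol at ωB97M-V/def2-TZVP, a move by +1.4 kcal/mol. The 31 steps of its class computed alike show +1.0 kcal/mol in the median for that change, eight of ten between +0.5 kcal/mol and +1.5 kcal/mol: this step lies inside that span. The barrier at M06-2X/def2-TZVP with the class's median added came within 0.5 kcal/mol of the barrier at ωB97M-V/def2-TZVP in eight of ten or more of these steps: allow for as much on a next step of the class. On this step itself 8.5 kcal/mol with the median added gives 9.5 kcal/mol, 0.4 kcal/mol from the 9.9 kcal/mol at ωB97M-V/def2-TZVP: within that allowance; taken as it is, the barrier at M06-2X/def2-TZVP misses that at ωB97M-V/def2-TZVP by 1.4 kcal/mol; this step is itself among the 31 steps counted.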